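What exactly do we mean by "the barrier" of this step, when several numbers for it are all correct?

Let us start from the drawing, `CCC[C:4]#[N+:8][S-:5].N#CC[N:2]=[CH2:7]>>CCC[C:4]1=[N:8][S:5][N:2](CC#N)[CH2:7]1`, and from what sits on the reacting atoms. C4 carries a propyl chain and is joined to N8, which is joined in turn to S5; N8 bears the formal positive charge and S5 the formal negative one. In the other partner C7 is a methylene end, and N2 carries a methylene with a cyano group on it. Two bonds form: C4-C7 and S5-N2. C7-N2 drops to a single bond, and C4-N8 is drawn triple on the left and double on the right. The product as drawn holds a five-membered ring.

As drawn, from left to right, this step is a 1,3-dipolar cycloaddition of a nitrile sulfide to an imine. This way round is one of two ways in which these two partners could add; calculation alone does not settle which way such partners take in an experiment.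

So what is open? How high is the saddle point, from which starting point is that height counted, and how far does the number move with the method applied to the same geometries?

Take the convention for what comes next. The setting, unless another is named: electronic energy, ωB97M-V/def2-TZVP//B3LYP-D3(BJ)/def2-SVP, the gas phase, with a barrier measured from the separated molecules. For this step the calculation gives a 12.2 kcal/mol barrier in electronic energy above the separated molecules at ωB97M-V/def2-TZVP//B3LYP-D3(BJ)/def2-SVP in the gas phase.

The separated molecules are one starting point. The complex that the two partners form is another, and for the same saddle point the count from there comes to a 21.1 kcal/mol barrier in electronic energy above the complex of the two partners at ωB97M-V/def2-TZVP//B3LYP-D3(BJ)/def2-SVP in the gas phase. How far apart do the two zeros lie? Counted from the complex of the two partners the barrier in electronic energy at B3LYP-D3(BJ)/def2-SVP in the gas phase is 10.5 kcal/mol higher than counted from the separated molecules. Keep basis-set superposition in mind: with a double-zeta basis, partners that sit close use each other's basis functions, so the complex and the saddle point both come out a few kcal/mol too low relative to the separated molecules.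

Now keep the geometries and change the level of theory. Side by side, with the saddle point and the minima on both sides kept as optimised at B3LYP-D3(BJ)/def2-SVP, the barrier in electronic energy above the separated molecules in the gas phase comes to 5.6 kcal/mol at B3LYP-D3(BJ)/def2-SVP, 12.3 kcal/mol at M06-2X/6-311+G(d,p), 13.0 kcal/mol at ωB97X-D/6-311+G(d,p), 10.3 kcal/mol at ωB97X-D/def2-SVP and 12.2 kcal/mol at ωB97M-V/def2-TZVP. Each of these has its own shift against the level of the geometries. Taking them one at a time, going from B3LYP-D3(BJ)/def2-SVP to M06-2X/6-311+G(d,p)//B3LYP-D3(BJ)/def2-SVP, in electronic energy in the gas phase, raises the barrier, counted from the separated molecules, by 6.7 kcal/mol. Next, going from B3LYP-D3(BJ)/def2-SVP to ωB97X-D/6-311+G(d,p)//B3LYP-D3(BJ)/def2-SVP, in electronic energy in the gas phase, raises the barrier, counted from the separated molecules, by 7.4 kcal/mol. The third in the row is this: going from B3LYP-D3(BJ)/def2-SVP to ωB97X-D/def2-SVP//B3LYP-D3(BJ)/def2-SVP, in electronic energy in the gas phase, raises the barrier, counted from the separated molecules, by 4.7 kcal/mol.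

What about a surrounding medium? Starting with one solvent, going from the gas phase to a conductor-like polarizable continuum model of acetonitrile at B3LYP-D3(BJ)/def2-SVP, in electronic energy, raises the barrier, counted from the separated molecules, by 4.7 kcal/mol, and going from the gas phase to the SMD (solvation model based on density) continuum model of acetonitrile at B3LYP-D3(BJ)/def2-SVP, in electronic energy, raises the barrier, counted from the separated molecules, by 4.4 kcal/mol. For the other one, going from the gas phase to a conductor-like polarizable continuum model of toluene at B3LYP-D3(BJ)/def2-SVP, in electronic energy, raises the barrier, counted from the separated molecules, by 2.5 kcal/mol, and going from the gas phase to the SMD (solvation model based on density) continuum model of toluene at B3LYP-D3(BJ)/def2-SVP, in electronic energy, raises the barrier, counted from the separated molecules, by 2.9 kcal/mol.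

Where does the step lead? The step shows a -28.6 kcal/mol reaction energy in electronic energy between the minima at the two ends of the path at ωB97M-V/def2-TZVP//B3LYP-D3(BJ)/def2-SVP in the gas phase. It also shows a -20.2 kcal/mol reaction energy in electronic energy between the minima at the two ends of the path at B3LYP-D3(BJ)/def2-SVP in the gas phase.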